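For the step `C[C:7]#[N+:9][CH2-:8].CC[C:5]#[C:4]C>>CC[C:5]1=[C:4](C)[C:7](C)=[N:9][CH2:8]1`, which bonds have to change, how high is the barrier, and how far does that number differ from one level of theory to the next?

Two bonds have to be made, C7-C4 and C8-C5, and no bond is drawn as broken. In the left-hand molecule, C7 carries a methyl group and is joined by a triple bond to N9, which bears a formal positive charge. N9 is joined in turn to C8, a methylene end with a formal negative charge. In the other molecule, C4 carries a methyl group, C5 carries an ethyl group, and the two are joined by a triple bond. So C7 finds a partner in C4, and C8 finds one in C5, and the two ends of the three-atom unit close onto the two carbons of the triple bond. The product is a neutral five-membered ring of C4, C5, C8, N9 and C7. C4-C5 is drawn double there, and the bond from C7 to N9 is drawn double too. The ring keeps the methyl groups on C4 and C7 and the ethyl group on C5, and C8 is a ring methylene.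

The step drawn here, read from left to right, is a 1,3-dipolar cycloaddition of a nitrile ylide to an alkyne.

What does it cost to pass the saddle point on this path, and how does that figure depend on the level? The saddle point and the minima on both sides were optimised at B3LYP-D3(BJ)/def2-SVP, and every other level named below is a single point on those geometries. The level is B3LYP-D3(BJ)/def2-SVP in the gas phase, the energies are given in electronic energy and a barrier is counted from the separated molecules, unless something else is named.

The shifts come first, one level after another. In electronic energy in the gas phase, the change from B3LYP-D3(BJ)/def2-SVP to M06-2X/def2-TZVP//B3LYP-D3(BJ)/def2-SVP raises the barrier, counted from the separated molecules, by 3.1 kcal/mol. Next in line, in electronic energy in the gas phase, the change from B3LYP-D3(BJ)/def2-SVP to ωB97M-V/def2-TZVP//B3LYP-D3(BJ)/def2-SVP raises the barrier, counted from the separated molecules, by 2.5 kcal/mol. Then, in electronic energy in the gas phase, the change from B3LYP-D3(BJ)/def2-SVP to ωB97X-D/def2-TZVP//B3LYP-D3(BJ)/def2-SVP raises the barrier, counted from the separated molecules, by 3.9 kcal/mol.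

What are the barriers themselves? On the geometries optimised at B3LYP-D3(BJ)/def2-SVP, the saddle point's and those of the minima on both sides, the barrier in electronic energy above the separated molecules in the gas phase comes to 9.0 kcal/mol at B3LYP-D3(BJ)/def2-SVP, 12.1 kcal/mol at M06-2X/def2-TZVP, 11.5 kcal/mol at ωB97M-V/def2-TZVP and 12.9 kcal/mol at ωB97X-D/def2-TZVP.

Now the product side: where does the five-membered ring lie against the two starting molecules? The calculation gives a -90.7 kcal/mol reaction energy between the separate, relaxed molecules of the two sides, in electronic energy at B3LYP-D3(BJ)/def2-SVP in the gas phase. Beside it stands a -89.2 kcal/mol reaction energy between the separate, relaxed molecules of the two sides, in electronic energy at M06-2X/def2-TZVP//B3LYP-D3(BJ)/def2-SVP in the gas phase. Next comes a -94.6 kcal/mol reaction energy between the separate, relaxed molecules of the two sides, in electronic energy at ωB97M-V/def2-TZVP//B3LYP-D3(BJ)/def2-SVP in the gas phase. The remaining entry is a -93.9 kcal/mol reaction energy between the separate, relaxed molecules of the two sides, in electronic energy at ωB97X-D/def2-TZVP//B3LYP-D3(BJ)/def2-SVP in the gas phase.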